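`[Pd:5]([C@H:3](C(OC)=O)[CH2:6]c1cnc(-n2c3c(c(cc(CC)n3)C(=O)O)c(C(C)C)n2)cc1)([Br:4])<-[C:1]1N(C(C)C)C=CN1C(C)C`

The organic partner, an alkyl chain, sits on Pd5 through C3, which carries a methyl ester; its neighbour C6 carries a pyridine ring, and that ring bears a fused bicyclic heterocycle through a ring nitrogen. The step runs as follows: `[Pd:5]([C@H:3](C(OC)=O)[CH2:6]c1cnc(-n2c3c(c(cc(CC)n3)C(=O)O)c(C(C)C)n2)cc1)([Br:4])<-[C:1]1N(C(C)C)C=CN1C(C)C>>[PdH:5]<-1(<-[CH:6](c2cnc(cc2)-n2c3nc(cc(c3c(C(C)C)n2)C(O)=O)CC)=[CH:3]1C(OC)=O)(<-[C:1]1N(C(C)C)C=CN1C(C)C)[Br:4]`. The drawing shows a beta-hydride elimination at palladium. By the drawing, Pd5-H6 forms, and C6-H6 breaks; C6 joins Pd5 as part of the bound alkene. Both geometries and energies come from OrbMol v2, which is a neural network potential. In the starting complex Pd5 carries a diisopropyl imidazolylidene carbene and bromide. The drawing leaves it out, but at the start H6 and C6 are already held by Pd5, an agostic contact. At the start C3 stands across Pd5 from C1, at the end the former H6 from Br4; forms with the ligands rearranged were left out.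

Given the drawing, the type of step and a note on the start, and no number, the forecaster reasoned that the side-on held start had already paid much of the approach cost, leaving only the final hydrogen transfer. It judged that the open site opposite bromide, a weak opposing ligand, left the metal electrophilic and able to pull hard on H6, with nothing strongly donating to compete with the forming hydride. It took C3 opposite the carbene as a pairing of two strong donors that strained the start and weakened Pd5-C3, although the ester, by making the alkyl enolate-like, was thought to strengthen that bond a little. The pyridine ring on C6 was credited with stabilising developing positive character and then conjugating with the new double bond, giving an electron-poor alkene that accepted back-donation and sat firmly opposite the carbene. The isopropyl groups were thought to add only mild crowding, and the distant fused heterocycle to do little. From this it expected a small barrier and a hydride alkene product slightly uphill of the start, the lost agostic and carbon-hydrogen bonding being almost repaid by the new metal-hydride and alkene attachment. It placed the saddle fairly late in hydrogen transfer, with Pd5-H6 almost fully formed and C6-H6 well stretched.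

The forecast can now be read against the calculation. OrbMol v2 approximates ωB97M-V/def2-TZVPD; a small network taught at this level on like steps corrected the electronic energies. The bound alkene ends with its two groups on opposite sides of the double bond. The scale is gas-phase electronic energy, from the first minimum. The forward step faces a 1.5 kcal/mol barrier. One initial conformer stands behind the barrier. For the barrier the forecast was 4.5 kcal/mol, 3.0 kcal/mol too high. The second minimum sits 3.7 kcal/mol below the first. The guess for the end minus the start, 1.5 kcal/mol, came out 5.2 kcal/mol too high. In one direction, forward or back, the barrier is near the error of the method. The electronic energies hold no zero-point energy, while a hydrogen moves in this step.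

The geometry of the transfer comes next. In the starting form C6-H6 is 1.23 Å, at the top of the barrier 1.64 Å. For C6-H6 in the transition structure the forecast came to 1.45 Å, 0.19 Å too short. At the top of the barrier Pd5-H6 is 1.56 Å, in the final form 1.53 Å. The guess for Pd5-H6 in the transition structure, 1.60 Å, ended up 0.04 Å too long. The angle C6-H6-Pd5 is 87° at the top of the barrier and 65° in the final form. The remaining contacts around the metal move along the same path. Pd5-C6 is 2.26 Å in the starting form and 2.21 Å at the top of the barrier. Pd5-C3 is 2.05 Å in the starting form, 2.13 Å at the top of the barrier and 2.25 Å in the final form. In the starting form Pd5-C1 is 2.06 Å, at the top of the barrier 2.03 Å, in the final form 2.00 Å. In the starting form Pd5-Br4 is 2.44 Å, at the top of the barrier 2.49 Å, in the final form 2.55 Å. C3-C6 runs from 1.48 Å through 1.41 Å at the top of the barrier to 1.37 Å. The earlier and later steps of the cycle were not calculated.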